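`C[C:7](N)=[CH2:2].[H]/N=[CH:9]\ON`

Four atoms make up the ring at the saddle point of this step, C7, C2, C9 and H9, and here is the reaction as drawn: `C[C:7](N)=[CH2:2].[H]/N=[CH:9]\ON>>[H]/N=[C:9](/ON)[CH2:2][CH:7](C)N`. A carbon-carbon bond forms, a carbon-hydrogen bond forms, a carbon-hydrogen bond breaks and a carbon-carbon double bond becomes a single bond: this step and the other members of its class, steps that start from two molecules, taken from a public data set and computed anew, share this pattern of bonds. Membership goes by the changing bonds and by which of them share an atom, not by what else the molecules bear; the largest member has 10 non-hydrogen atoms.

Partners first, for my own later reading. The first molecule, `C[C:7](N)=[CH2:2]`, is a three-carbon alkene. C7 is its inner alkene carbon and carries a methyl group and an amino group, the amino group standing directly on that carbon. C2 is the methylene end, with two hydrogens and C7 as its one carbon neighbour. The second molecule, `[H]/N=[CH:9]\ON`, is built around a single carbon, C9. That carbon carries H9, a double bond to an imine nitrogen with its own hydrogen, and an oxygen whose other neighbour is an amino nitrogen. Neither molecule bears a formal charge.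

Now the bonds, keeping the labels straight. C2-C9 forms and joins the two molecules through carbon. C7-H9 forms as well, at the other alkene carbon. C9-H9 breaks, and C7-C2 drops to a single bond. The product is one neutral molecule in which C2 is a methylene link between C9 and C7, C7 bears the former H9 beside its methyl and amino groups, and C9 bears C2 where H9 stood.

B3LYP-D3(BJ)/def2-SVP for energies, geometries and harmonic frequencies alike, ideal gases at 298.15 K and 1 atm each; in this class two molecules meet at the saddle point, and barriers count from the separated molecules. From electronic to Gibbs free energy a barrier adds three changes: zero-point energy, thermal enthalpy, and entropy times minus the temperature. The electronic barrier of this step, 54.3 kcal/mol, becomes 66.6 kcal/mol in free energy: the correction amounts to +12.3 kcal/mol. +13.6 kcal/mol is the entropy term by itself: where two molecules moved and turned freely, one unit does so at the saddle point, and the rest has become vibration. In the 72 steps counted for this class the median correction is +12.5 kcal/mol, four in five from +10.0 kcal/mol to +14.5 kcal/mol; this step's correction lies inside that range. On a further step of the class add 12.5 kcal/mol to the electronic barrier and keep a margin of 2.5 kcal/mol: that held in at least four of five counted steps. On this step the rule predicts 66.8 kcal/mol, the calculation finds 66.6 kcal/mol, 0.2 kcal/mol away, inside the margin.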